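Picture what the forecaster had on the desk: two drawn molecules, the drawn product, and the list of bonds that change. What was missing? Every number of the calculation, every length, every energy. Let us start where it started, with the drawings.

To fix the names, partner A is `CC(C)[C:7]#[N+:8][O-:1]`, which bears O1, C7 and N8, and partner B is `C/[CH:5]=[CH:9]/Cl`, which bears C5 and C9. In partner A an isopropyl group sits on C7, C7 is drawn with a triple bond to N8, and N8 carries a formal positive charge next to the formal negative charge on O1. In partner B a methyl group stands on C5 and a chlorine on C9, on opposite sides of the double bond. The whole change is `CC(C)[C:7]#[N+:8][O-:1].C/[CH:5]=[CH:9]/Cl>>CC(C)[C:7]1=[N:8][O:1][C@@H:5](C)[C@@H:9]1Cl`. Which bonds must be made? C7-C9 forms and O1-C5 forms, and the product as drawn holds a ring of five atoms with the chlorine and the methyl group on neighbouring carbons.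

How did the reasoning go from there? The forecaster reasoned that the chlorine both pulls and gives electron density, so that the alkene should be neither strongly polarised nor strongly activated. It therefore expected a barrier in the usual range for additions of this kind to simple alkenes. The forecaster thought that the isopropyl group on C7 and the chlorine on C9 would push that barrier up somewhat. It also expected an extra entropic cost from counting free energy from a complex. On the lengths, the forecaster argued that the carbon end of partner A would attack the chlorine-bearing carbon while the oxygen end would trail, so the carbon-carbon contact should be the shorter of the two. Because both contacts were expected to be long still, the forecaster concluded that the transition state would be early.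

Now to the computed structure. The reacting atoms form a ring of five atoms at the saddle point, which has a single imaginary frequency of 449i cm-1, and along the path the bonds change in one stage. Where do the two contacts stand? The optimised geometry has C7-C9 at 2.18 Å at the transition state. On that distance, the forecast of 2.15 Å for C7-C9 came out 0.03 Å too short, which counts as a hit. The other contact appears as O1-C5 at 2.30 Å. The forecast of 2.35 Å for O1-C5 came out 0.05 Å too long, which counts as a hit. For scale, the finished ring has C7-C9 at 1.51 Å at the product end of the path and O1-C5 at 1.45 Å.

Lengths are one measure; how much bonding is there? A word on terms: by bond order is meant the Wiberg bond order in the IAO basis, by charge the IAO charge, at B3LYP-D3(BJ)/def2-SVP. You then find a bond order of 0.31 for C7-C9 at the transition state and a bond order of 0.23 for O1-C5. The bonds already present in the partners show a bond order of 2.12 for C7-N8, a bond order of 1.60 for C9-C5 and a bond order of 1.38 for N8-O1. As a share of the whole change, the two forming bonds have made 28% of their change in bond order on average. As to the place of the saddle point on the path, the blind forecast that the transition state would be early holds: this is an early transition state.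

That leaves the energies, and you need the convention for them: the level is ωB97X-D/def2-TZVP//B3LYP-D3(BJ)/def2-SVP in the gas phase and the energies are given in free energy (harmonic, 1 atm), unless something else is named; a barrier is counted from the complex of the two partners. What lies at the far end of the path? The ring closure comes with a -32.9 kcal/mol reaction energy in free energy (harmonic, 1 atm) between the minima at the two ends of the path at ωB97X-D/def2-TZVP//B3LYP-D3(BJ)/def2-SVP in the gas phase. And how high is the climb? Several functionals were tried on the same structures: on the geometries optimised at B3LYP-D3(BJ)/def2-SVP, the saddle point's and those of the minima on both sides, the barrier in free energy (harmonic, 1 atm) above the complex of the two partners in the gas phase comes to 19.9 kcal/mol at B3LYP-D3(BJ)/def2-SVP, 20.7 kcal/mol at B3LYP-D3(BJ)/def2-TZVP, 23.9 kcal/mol at M06-2X/6-311+G(d,p), 23.2 kcal/mol at ωB97X-D/def2-SVP and 24.4 kcal/mol at ωB97X-D/def2-TZVP. Concerning the height, the blind forecast of 19.0 kcal/mol for the barrier in free energy (harmonic, 1 atm) above the complex of the two partners at ωB97X-D/def2-TZVP//B3LYP-D3(BJ)/def2-SVP in the gas phase came out 5.4 kcal/mol too low.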